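`CC[C@:3]1(c2ccc(Br)cc2)[CH2:9][C:1](=O)[O:8]1`

C9-C3 and O8-C1 are the bonds to watch in `CC[C@:3]1(c2ccc(Br)cc2)[CH2:9][C:1](=O)[O:8]1>>CC[C:3](c1ccc(Br)cc1)=[O:8].O=[C:1]=[CH2:9]`.

The step drawn here, read from left to right, is a [2+2] cycloreversion of a beta-lactone to a ketene and a carbonyl compound.

What is the molecule on the left? The reactant `CC[C@:3]1(c2ccc(Br)cc2)[CH2:9][C:1](=O)[O:8]1` is a beta-lactone, built on a four-membered ring of three carbons and one oxygen. C1 is the carbonyl carbon of the lactone, and its single bond in the ring runs to O8. C9 is a methylene group that links C1 to C3. C3 is bonded to O8 and bears an ethyl group and a para-bromophenyl group, and the drawing fixes its configuration.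

What stands on the right? There are two separate molecules. The first, `CC[C:3](c1ccc(Br)cc1)=[O:8]`, is a ketone: C3 bears the ethyl and para-bromophenyl groups and is doubly bonded to O8, and this molecule has no stereocentre. The second, `O=[C:1]=[CH2:9]`, is ketene, in which C1 carries the oxygen and C9 is the methylene end.

Which bonds differ between the two sides? C9-C3 breaks, and O8-C1 breaks. No new bond joins two atoms that were apart in the reactant. C3-O8 rises to a double bond, and C9-C1 rises to a double bond.

Reaction energies are differences between the separate, relaxed molecules of the two sides; the two levels differ in how the energy is computed, not in the structures: the geometries are those of B3LYP-D3(BJ)/def2-SVP; all energies are electronic energies in the gas phase. For this step the calculation gives a reaction energy of 25.2 kcal/mol at M06-2X/def2-TZVP and of 27.2 kcal/mol at ωB97M-V/def2-TZVP; the shift is +2.0 kcal/mol. For this class (167 counted steps), the median shift is +1.6 kcal/mol, with eight of ten between +1.0 kcal/mol and +2.1 kcal/mol; among those counted, this step lies inside that span. For a further step of this class, add 1.6 kcal/mol to its reaction energy at M06-2X/def2-TZVP to estimate the one at ωB97M-V/def2-TZVP, allowing 0.6 kcal/mol (how far that span reaches from its median); the margin tells how well the one level can stand in for the other in this class, not how accurate either is. Worked on this step, 25.2 kcal/mol plus 1.6 kcal/mol makes 26.8 kcal/mol; at ωB97M-V/def2-TZVP the calculation gives 27.2 kcal/mol, 0.4 kcal/mol away, inside the margin.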